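`CC/[C:3](=[C:9](\C)[CH-:5][N+:1]#[C:4]C)[CH3:2]`

The bonds to be made and broken are H2-C4, which forms, and H2-C2, which breaks, in the reaction `CC/[C:3](=[C:9](\C)[CH-:5][N+:1]#[C:4]C)[CH3:2]>>CC[C:3](/[C:9](C)=[CH:5]\[N:1]=[CH:4]\C)=[CH2:2]`. The step drawn here, read from left to right, is a [1,6] shift of hydrogen from a methyl group, cis to the dipole on the far carbon of the vinyl group, to the nitrile carbon of a C-vinyl nitrile ylide, giving a 2-azatriene. The reactant is a nitrile ylide. A triple bond joins N1 to C4, and N1 carries the formal positive charge. C5, bonded to N1, carries the formal negative charge and one hydrogen. C4 bears a methyl group. C5 is attached to C9, which bears a methyl group and is double-bonded to C3. C3 bears an ethyl group and the methyl carbon C2, which holds H2 among its three hydrogens. The product carries no formal charges. C2-C3 rises to a double bond and leaves C2 a methylene end. C3-C9 drops to a single bond, and C9-C5 rises to a double bond, which leaves C5 with its one hydrogen and a single bond to N1. C4 now bears the former H2 and its methyl group and is double-bonded to N1. Barriers from the reactant at its lowest located minimum, in electronic energy, in the gas phase, on geometries optimised at B3LYP-D3(BJ)/def2-SVP. At B3LYP-D3(BJ)/def2-SVP this step's barrier is 12.3 kcal/mol, at ωB97M-V/def2-TZVP 15.0 kcal/mol: a move by +2.7 kcal/mol. In its class the 166 steps computed alike have a median move of +2.8 kcal/mol; the middle eight tenths reach from +2.0 kcal/mol to +3.6 kcal/mol: this step lies inside that span. Take what B3LYP-D3(BJ)/def2-SVP gives for the barrier of a next step computed alike, add the class's median, and the result estimates the ωB97M-V/def2-TZVP barrier within an allowance of 0.8 kcal/mol: in eight of ten cases or more a counted step stayed within the allowance. By themselves this step's two barriers differ by 2.7 kcal/mol; with the median added the sum reads 15.1 kcal/mol and misses by 0.1 kcal/mol: within the allowance. This step belongs to the 166 steps counted.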